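`C[S:3][O:1][C@H:6](C)[C:8]#[C:5]C(F)(F)F`

C5-S3 has to be made and C6-O1 has to be broken to get across `C[S:3][O:1][C@H:6](C)[C:8]#[C:5]C(F)(F)F>>C[S@@:3](=[O:1])[C:5](C(F)(F)F)=[C:8]=[CH:6]C`. The step drawn here, read from left to right, is a [2,3]-sigmatropic rearrangement of a propargylic sulfenate to an allenyl sulfoxide. On the left stands an open chain. S3 carries a methyl group and a single bond to O1, and O1 is joined by a single bond to C6. C6 bears one hydrogen and a methyl group, is a stereocentre as drawn, and is tied to the alkyne carbon C8. The triple bond runs from C8 to C5, and C5 carries the trifluoromethyl group. On the right stands an open chain as well, with its atoms joined in a new order. S3 is bonded to its methyl group, O1 and C5, and it is the stereocentre of the product as drawn. O1 is bonded to S3 alone, and O1-S3 rises to a double bond. C5 bears the trifluoromethyl group and the sulfur. C8-C6 rises to a double bond, and C5-C8, triple on the left, is drawn double on the right. C8 has two double bonds and no other partner, and C6 ends the allene with its hydrogen and its methyl group. Reaction energies are differences between the reactant and the product, each at its lowest located minimum; electronic energies in the gas phase are used throughout; both levels are run on one set of geometries, from B3LYP-D3(BJ)/def2-SVP. From M06-2X/def2-TZVP to ωB97M-V/def2-TZVP this step's reaction energy goes from -2.8 kcal/mol to -5.2 kcal/mol; that is a shift of -2.4 kcal/mol. Within the class, over 138 counted steps, the shift has a median of -2.6 kcal/mol, eight of ten from -3.4 kcal/mol to -1.9 kcal/mol; this step is among those counted and lies inside that span. For a further step of this class, the reaction energy at ωB97M-V/def2-TZVP is estimated as the one at M06-2X/def2-TZVP less 2.6 kcal/mol, with a margin of 0.8 kcal/mol, that span's farthest reach from its median; such a margin covers the move from one level to the other and says nothing of the error left at the second. Applied to this step, the rule turns -2.8 kcal/mol into -5.4 kcal/mol (less 2.6 kcal/mol), where ωB97M-V/def2-TZVP gives -5.2 kcal/mol; the difference, 0.2 kcal/mol, is inside the margin; without the median shift the two values lie 2.4 kcal/mol apart.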